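Consider `C[CH:9]=[N+:2]=[N-:8].CSC1=CC(=O)[CH:5]=[CH:1]C1=O>>CSC1=CC(=O)[C@@H:5]2[N:8]=[N:2][C@H:9](C)[C@@H:1]2C1=O`. On the left, C9 carries a methyl group and a hydrogen and is bonded to N2, which is in turn bonded to the terminal N8. In the six-membered ring of the other molecule, C1 and C5 are the two carbons of a double bond, and each is bonded to a carbonyl carbon. The carbonyl carbon on C1 is attached to the ring carbon bearing the methylthio group, while the one on C5 is attached to the ring carbon bearing hydrogen.

The step drawn here, read from left to right, is a 1,3-dipolar cycloaddition of a diazo compound to an alkene. The new bonds are C9-C1 and N8-C5. C1-C5 drops to a single bond, and C9-N2 drops to a single bond. The product contains a five-membered ring made up of C1, C5, N8, N2 and C9, and it keeps the methylthio group and both carbonyl groups. At the saddle point, the reacting atoms form a ring of five atoms.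

The saddle point and the minima on both sides were optimised at B3LYP-D3(BJ)/def2-SVP, and every other level in this discussion is a single point on those structures. Two questions are open. How high is the barrier at the level of the optimisation, and what does the count give from each possible starting point? How far does the number differ at the other levels?

For the energies that follow, unless something else is named, an energy here is an electronic energy at B3LYP-D3(BJ)/def2-SVP in the gas phase and a barrier is counted from the separated molecules. The calculation arrives at a 1.5 kcal/mol barrier at B3LYP-D3(BJ)/def2-SVP in the gas phase, in electronic energy, above the separated molecules. The complex of the two partners offers a second starting point, and from there the optimised structures yield an 11.9 kcal/mol barrier at B3LYP-D3(BJ)/def2-SVP in the gas phase, in electronic energy, above the complex of the two partners. Counted from the complex of the two partners the barrier in electronic energy at B3LYP-D3(BJ)/def2-SVP in the gas phase is 10.4 kcal/mol higher than counted from the separated molecules. Keep basis-set superposition in mind: with a double-zeta basis, partners that sit close use each other's basis functions, so the complex and the saddle point both come out a few kcal/mol too low relative to the separated molecules.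

The single points come next, taken one level at a time. The first comes to a 2.9 kcal/mol barrier at M06-2X/6-31G(d)//B3LYP-D3(BJ)/def2-SVP in the gas phase, in electronic energy, above the separated molecules. The second brings a 6.3 kcal/mol barrier at M06-2X/def2-TZVP//B3LYP-D3(BJ)/def2-SVP in the gas phase, in electronic energy, above the separated molecules.

The energy of the whole step is a separate matter, and it needs the minima of both sides. The optimised minima deliver a reaction energy of -28.0 kcal/mol at B3LYP-D3(BJ)/def2-SVP in the gas phase, in electronic energy, between the separate, relaxed molecules of the two sides. The first single point on them comes to a reaction energy of -36.6 kcal/mol at M06-2X/6-31G(d)//B3LYP-D3(BJ)/def2-SVP in the gas phase, in electronic energy, between the separate, relaxed molecules of the two sides. The second brings a reaction energy of -30.4 kcal/mol at M06-2X/def2-TZVP//B3LYP-D3(BJ)/def2-SVP in the gas phase, in electronic energy, between the separate, relaxed molecules of the two sides.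

What separates each single-point barrier from the barrier at the level of the optimisation? For the first of the two, set against B3LYP-D3(BJ)/def2-SVP, M06-2X/6-31G(d)//B3LYP-D3(BJ)/def2-SVP raises the barrier, counted from the separated molecules, by 1.4 kcal/mol; both barriers are in electronic energy in the gas phase. For the second, set against B3LYP-D3(BJ)/def2-SVP, M06-2X/def2-TZVP//B3LYP-D3(BJ)/def2-SVP raises the barrier, counted from the separated molecules, by 4.8 kcal/mol; both barriers are in electronic energy in the gas phase.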